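Shown `C=[N:6][N:3](C)C.N/[CH:4]=[CH:1]\N>>C=[N:6][CH:4](N)[CH:1](N)[N:3](C)C`, the forecaster thought of an insertion of the C1-C4 double bond into the N3-N6 single bond. Partner A is `N/[CH:4]=[CH:1]\N`, which bears C1 and C4, and partner B is `C=[N:6][N:3](C)C`, which bears N3 and N6. In the drawing, N3 carries two methyl groups, N6 is doubly bonded to a methylene carbon, and C1 and C4 each carry an amino group. Two bonds must form, N3-C1 and N6-C4, and N3-N6 must break.

How hard should such an exchange be? The forecaster reasoned that a four-centre exchange has no pericyclic allowance to draw on. Amino groups on C1 and C4 should make both carbons strongly nucleophilic and should ease the climb. The forecaster pictured N6 accepting such a carbon with the dimethylamino group on N3 departing, much like a substitution at nitrogen. The forecaster judged a value for the barrier from these thoughts.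

What should the saddle point look like? The forecaster pictured C4 attacking N6 with the N3-N6 bond already well stretched. The forecaster argued that a weak N3-N6 bond and strong new carbon-nitrogen bonds should make the step exothermic. An exothermic step should pull the bond-forming distances toward the reactant side. The forecaster reasoned that N3-N6 must break before the second carbon-nitrogen bond can form, and that this should keep the position central. The forecaster judged lengths for N6-C4 and N3-N6 to go with that picture.

Which orbitals face each other across the two molecules? Partner A offers the HOMO of partner A at -5.0 eV at B3LYP-D3(BJ)/def2-SVP, and partner B offers the LUMO of partner B at 0.4 eV at B3LYP-D3(BJ)/def2-SVP. In the reverse pairing, partner B offers the HOMO of partner B at -5.7 eV at B3LYP-D3(BJ)/def2-SVP, and partner A offers the LUMO of partner A at 1.3 eV at B3LYP-D3(BJ)/def2-SVP. The gap from the HOMO of partner B to the LUMO of partner A at B3LYP-D3(BJ)/def2-SVP, 7.1 eV, is larger than the gap from the HOMO of partner A to the LUMO of partner B at B3LYP-D3(BJ)/def2-SVP, 5.4 eV.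

What sort of path joins the two sides? The path runs in one stage, and the reacting atoms form a ring of four atoms at the transition state. The calculated saddle point has a single imaginary frequency of 339i cm-1. N3-C1 makes up 68% of the stretching of the three forming and breaking bonds in the imaginary mode, and N6-C4 makes up 26% of the stretching of the three forming and breaking bonds in the imaginary mode. N3-N6 makes up 6% of the stretching of the three forming and breaking bonds in the imaginary mode.

How far has the breaking bond stretched? The bond that breaks spans an N3-N6 distance of 1.33 Å at the reactant end of the path and an N3-N6 distance of 1.46 Å at the transition state. The forecast of 1.92 Å for N3-N6 came out 0.46 Å too long.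

And the bond between N6 and C4? The new carbon-nitrogen bond has an N6-C4 distance of 1.45 Å at the product end of the path and an N6-C4 distance of 1.57 Å at the transition state. The forecast of 2.02 Å for N6-C4 came out 0.45 Å too long.

What do the two new bonds look like beside each other? N3-C1 at the transition state, 2.07 Å, is longer than N6-C4, 1.57 Å. By bond order is meant the Wiberg bond order in the IAO basis, by charge the IAO charge, at B3LYP-D3(BJ)/def2-SVP. In those terms, the bond order of N6-C4 at the transition state, 0.83, is larger than that of N3-C1, 0.35. The saddle point also has an N3-N6 bond order of 0.92 at the transition state and a C1-C4 bond order of 1.01.

Where does the charge sit on the two carbons? The optimised structures place -0.13 e on C4 at the reactant end of the path and 0.04 e on C4 at the transition state. The other carbon has -0.06 e on C1 at the reactant end of the path and 0.06 e on C1 at the transition state.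

How far along is the whole change at the saddle point? N6-C4 stands at 82% of its change in bond order, while N3-C1 stands at 36% of its change in bond order. N3-N6 stands at 24% of its change in bond order. By this measure N3-N6 trails N3-C1, so the guess that it must break before the second carbon-nitrogen bond can form does not hold. Along the path N6-C4 changes before N3-C1, and along the path N3-N6 lags behind N6-C4. The three forming and breaking bonds have made 47% of their change in bond order on average at the transition state. The blind forecast that the transition state would be central holds: this is a central transition state.

How high is the climb? Unless something else is named, an energy here is an electronic energy at M06-2X/def2-TZVP on geometries from B3LYP-D3(BJ)/def2-SVP in the gas phase, and a barrier is counted from the separated molecules. Keeping the structures of the saddle point and of the minima on both sides as B3LYP-D3(BJ)/def2-SVP gave them, the barrier in electronic energy above the separated molecules in the gas phase is 56.5 kcal/mol at B3LYP-D3(BJ)/def2-SVP, 62.1 kcal/mol at ωB97M-V/def2-TZVP and 63.3 kcal/mol at M06-2X/def2-TZVP. The blind forecast of 39.0 kcal/mol for the barrier in electronic energy above the separated molecules at M06-2X/def2-TZVP//B3LYP-D3(BJ)/def2-SVP in the gas phase came out 24.3 kcal/mol too low.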